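Start with the two molecules as drawn. In `O=[C:7]=[CH:2]Br` the carbon C2 bears a bromine and a hydrogen and is doubly bonded to C7, which is in turn doubly bonded to oxygen. In `C1C[CH:3]=[CH:4]O1` the double bond C3-C4 lies inside a five-membered ring, where C4 is attached to the ring oxygen and C3 to a methylene group.

Which bonds must change to reach `O=[C:7]1[C@H:2](Br)[C@@H:4]2OCC[C@H:3]12`? C2-C4 forms and C7-C3 forms. C2-C7 drops to a single bond and C3-C4 drops to a single bond. A four-membered ring results, joined to the five-membered ring along one edge, with the carbonyl group still on C7 and the bromine still on C2.

How high is the saddle point, and in which sense of the word barrier? A convention comes before any number: what follows is electronic energy at ωB97M-V/def2-TZVP on geometries from B3LYP-D3(BJ)/def2-SVP in the gas phase wherever nothing else is named, with each barrier counted from the separated molecules. On that footing the calculation finds a barrier in electronic energy above the separated molecules at ωB97M-V/def2-TZVP//B3LYP-D3(BJ)/def2-SVP in the gas phase that comes to 6.4 kcal/mol.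

What do the vibrations at rest do to this number? Here going from electronic energy to electronic energy with zero-point energy at B3LYP-D3(BJ)/def2-SVP in the gas phase raises the barrier, counted from the separated molecules, by 1.8 kcal/mol. With that term included, the step shows a barrier in electronic energy with zero-point energy above the separated molecules at ωB97M-V/def2-TZVP//B3LYP-D3(BJ)/def2-SVP in the gas phase that comes to 8.2 kcal/mol.

And the thermal terms? The same saddle point has a barrier in enthalpy above the separated molecules at ωB97M-V/def2-TZVP//B3LYP-D3(BJ)/def2-SVP in the gas phase that comes to 7.5 kcal/mol.

What happens on passing to free energy? In the computed frequencies, going from electronic energy to free energy (harmonic, 1 atm) at B3LYP-D3(BJ)/def2-SVP in the gas phase raises the barrier, counted from the separated molecules, by 14.6 kcal/mol. The result is a barrier in free energy (harmonic, 1 atm) above the separated molecules at ωB97M-V/def2-TZVP//B3LYP-D3(BJ)/def2-SVP in the gas phase that comes to 21.0 kcal/mol.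

How are the softest vibrations to be counted? In the treatment after Grimme the entropy of each vibration is placed between that of a harmonic oscillator and that of a free rotor, closer to the rotor the softer the vibration, while zero-point energy and enthalpy stay harmonic. Handled in this way, the step has a barrier in free energy (low modes after Grimme, 1 atm) above the separated molecules at ωB97M-V/def2-TZVP//B3LYP-D3(BJ)/def2-SVP in the gas phase that comes to 21.3 kcal/mol.

What does the standard state do? With the harmonic entropies the calculation yields a barrier in free energy (harmonic, 1 M) above the separated molecules at ωB97M-V/def2-TZVP//B3LYP-D3(BJ)/def2-SVP in the gas phase that comes to 19.1 kcal/mol. With the treatment after Grimme it comes out as a barrier in free energy (low modes after Grimme, 1 M) above the separated molecules at ωB97M-V/def2-TZVP//B3LYP-D3(BJ)/def2-SVP in the gas phase that comes to 19.4 kcal/mol.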